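Can you take me through these two reactions, starting from what is drawn and working toward what the calculation finds?

Gladly, and we begin with the drawings themselves. The first reaction is `O[CH2:7]O.C[C:6](O)=[O:8]>>C[C:6](O)([OH:8])[CH:7](O)O`, and the second reaction is `C[O:3][CH3:10].N[CH:5]=[CH2:12]>>C[O:3][CH:5](N)[CH2:12][CH3:10]`. Keep both in view and read each the same way: take every atom that carries a label, find its neighbours on the left of the arrow, find its neighbours on the right, and mark each place where the two lists part company. That reading needs no computer, and it names the bonds in play before any calculation enters.

Now the first reaction. The molecule `O[CH2:7]O` is a single carbon, C7, carrying two hydroxyl groups and two hydrogens, one of them named H7. The molecule `C[C:6](O)=[O:8]` is a carboxyl group on a methyl group: its carbon C6 bears the methyl group, a hydroxyl group and the doubly bonded oxygen O8. Set these against the product, `C[C:6](O)([OH:8])[CH:7](O)O`. C6 and C7 are joined, O8 carries the former H7, and C7 has parted with that hydrogen. Two bonds form, C7-C6 and H7-O8. C7-H7 breaks. C6-O8 drops to a single bond. Trace the atoms around from C7 to C6, on to O8, on to H7 and back to C7: at the transition state they form a ring of four atoms. The methyl group and the hydroxyl group on C6 are carried through with their bonds unchanged, and the hydroxyl groups on C7 likewise. At the end C6 bears two hydroxyl groups, its methyl group and C7, and C7 keeps its two hydroxyl groups and its remaining hydrogen.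

The level is ωB97M-V/def2-TZVP on geometries from B3LYP-D3(BJ)/def2-SVP in the gas phase throughout; each barrier is counted from the separated molecules. Zero-point and thermal terms come from a frequency calculation at B3LYP-D3(BJ)/def2-SVP, at 298.15 K. For the first reaction, in kcal/mol: 83.0 in electronic energy, 80.0 with zero-point energy, 79.7 as an enthalpy, 91.2 as a free energy (harmonic, 1 atm), 89.7 as a free energy (low modes after Grimme, 1 M).

The second reaction starts from other groups. The molecule `C[O:3][CH3:10]` is an ether: the oxygen O3 stands between two methyl groups, and the carbon of one of them is C10. The molecule `N[CH:5]=[CH2:12]` has a carbon-carbon double bond between C5 and C12; C5 bears an amino group and a hydrogen, and C12 is a methylene end. In the product, `C[O:3][CH:5](N)[CH2:12][CH3:10]`, O3 sits on C5 and the methyl carbon C10 sits on C12. Two bonds form, C10-C12 and O3-C5. C10-O3 breaks. C5-C12 drops to a single bond. The reacting atoms C10, O3, C5 and C12 form a ring of four atoms at the transition state. The methyl group that stays on O3 and the amino group on C5 are carried through with their bonds unchanged. At the end C5 carries the amino group, a methoxy group through O3, an ethyl group made of C12 and C10, and its hydrogen.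

For the second reaction, in kcal/mol: 82.1 in electronic energy, 81.0 with zero-point energy, 80.6 as an enthalpy, 91.7 as a free energy (harmonic, 1 atm), 90.0 as a free energy (low modes after Grimme, 1 M).

At 298.15 K a move of the standard state from 1 atm to 1 M takes 1.9 kcal/mol (RT ln 24.46) off both free-energy barriers: two molecules become one saddle point in each reaction. The low modes' treatment after Grimme moves the first reaction's barrier by +0.4 and the second's by +0.2 kcal/mol in the last step, apart from the standard state.

Go back to the two drawings. In each, a single bond breaks and its two ends add across a double bond, which drops to a single bond. The double bond is carbon-oxygen in the first reaction and carbon-carbon in the second reaction. The single bond that breaks is carbon-hydrogen in the first reaction and carbon-oxygen in the second reaction. The groups around differ too: hydroxyl groups and a carboxyl group in the first reaction, an ether oxygen and an amino group in the second reaction. In the first reaction the hydrogens sit on carbon and on the hydroxyl oxygens; in the second reaction they sit on carbon and on the amino nitrogen. With the two drawings side by side, one or more of the bonds that form or break in the first reaction end at a hydrogen atom, in the second reaction none does; both start from two molecules and end as one; the two are paired because their electronic barriers lie within 5.0 kcal/mol, their heavy atoms within three, they share no molecule and are not of one class.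

In electronic energy and in free energy (low modes after Grimme, 1 M) alike the two barriers lie within 1.0 kcal/mol of each other. Zero-point energy gives -1.9, the step to enthalpy +0.1, the step to free energy +0.4 and the last step +0.2 kcal/mol to the first reaction's barrier less the second's: in sum -1.2 kcal/mol, from +0.9 kcal/mol in electronic energy to -0.3 kcal/mol in free energy (low modes after Grimme, 1 M); a plus raises the first reaction's barrier against the second's. The largest of the four parts is that of zero-point energy; among pairs of this kind (a hydrogen at the changing bonds in one reaction alone; both from two molecules to one) chosen as this one is, computed alike, in which one step leads at all, it is that step in 57 of every 100. Zero-point energy shifts the first reaction's barrier by -3.0 and the second reaction's by -1.1 kcal/mol; the lower of the two steps is the first reaction's.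

Back in the drawing, C7-H7 breaks at the carbon of `O[CH2:7]O`, the carbon that also bears the hydroxyl groups. As drawn, the first reaction starts with eight bonds to hydrogen, the second with eleven. The first reaction has eight modes above 2,500 cm-1 in the two separate molecules and seven at the saddle point; the second has eleven and eleven; in both the first count equals the number of bonds to hydrogen atoms; the first reaction has one such mode fewer at its saddle point and one bond to hydrogen that breaks, C7-H7; the second reaction has none fewer and none that breaks. The modes above 2,500 cm-1 move the first reaction's barrier by -4.5 and the second's by +0.1 kcal/mol: the first reaction's part is the lower; all other modes together move the first's by +1.5 and the second's by -1.2 kcal/mol.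

The zero-point step is the lower where a hydrogen is among the atoms whose bonds form or break, as in 67 of 100 pairs of this kind; here every pair of the kind is counted, whichever step leads, and only the two zero-point steps are compared. The modes above 2,500 cm-1 are the stretches of the bonds to hydrogen; in the first reaction the hydrogen whose bond breaks has no such stretch at the saddle point, and that stretch's zero-point energy comes off the barrier; of the gap of 4.6 kcal/mol that the modes above 2,500 cm-1 put between the two zero-point steps, all other modes together close 2.7 kcal/mol again.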